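`FC(F)(F)c1ccc([C@H:3]([F:8])[CH2:4][SiH3:6])cc1>>[F:8][SiH3:6].FC(F)(F)c1ccc([CH:3]=[CH2:4])cc1`

`c1ccc([C@H:3]([F:8])[CH2:4][SiH3:6])nc1>>[F:8][SiH3:6].c1ccc([CH:3]=[CH2:4])nc1`

The pair shown is made of two reactions of a single class: from left to right as drawn, a four-centre beta-elimination of a 2-substituted ethylsilane each time.

One change separates the two structures: the group on C3 is 4-(trifluoromethyl)phenyl in the 4-(trifluoromethyl)phenyl member and 2-pyridyl in the 2-pyridyl member. Left-hand side, each member: one molecule, with F8 and the ring on C3, and on C4 a silyl group, Si6 with its three hydrogens. Right-hand side, each member: two molecules, the fluorosilane with F8 bonded to Si6, and an alkene whose double bond joins C3 and C4, with C4 as a methylene end. The bond changes are the same in both members. Si6-F8 is a new bond. C4-C3 rises to a double bond. Si6-C4 breaks and C3-F8 breaks, and neither is present on the right-hand side. Now the position of the changed group. Its ring is bonded directly to C3 on both sides of both reactions, which puts the group on an atom whose bonds change. In the 2-pyridyl member, the ring nitrogen is next to the ring carbon bonded to C3. In the 4-(trifluoromethyl)phenyl member, the ring has carbons alone, and the trifluoromethyl group stands on the ring carbon opposite the one bonded to C3.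

Both reaction energies are defined alike: the difference between the separate, relaxed molecules of the two sides, with the left-hand side subtracted; reaction energies are ranked with their signs, the more negative being the lower, and not ranked at 1.0 kcal/mol or less apart; reactants and products keep their gas-phase structures, and the solvent model is applied to these in a single-point calculation; the level B3LYP-D3(BJ)/def2-SVP and electronic energy are common to the four reaction energies. In the gas phase, -9.8 kcal/mol is computed as the reaction energy of the 4-(trifluoromethyl)phenyl member, -7.3 kcal/mol as that of the 2-pyridyl member; the two differ by 2.5 kcal/mol, with the 4-(trifluoromethyl)phenyl member the lower. The reaction energies in a conductor-like polarizable continuum model of acetonitrile are -10.2 kcal/mol (the 4-(trifluoromethyl)phenyl member) and -8.9 kcal/mol (the 2-pyridyl member); the 4-(trifluoromethyl)phenyl member's reaction energy is the lower of the two, by 1.3 kcal/mol. The 2-pyridyl member's reaction energy less the 4-(trifluoromethyl)phenyl member's equals the energy of an exchange on paper, in which the 2-pyridyl member's reaction runs forwards and the 4-(trifluoromethyl)phenyl member's backwards. The step from the gas phase to the conductor-like model of acetonitrile changes the reaction energy of the 4-(trifluoromethyl)phenyl member by -0.4 kcal/mol and that of the 2-pyridyl member by -1.6 kcal/mol; the difference was +2.5 kcal/mol and becomes +1.3 kcal/mol: a change of 1.2 kcal/mol. For this class the count runs over 104 pairs, which draw on 88 reactions: a reaction energy shifts by 0.4 kcal/mol in the median, a difference by 0.3 kcal/mol (sizes only); eight in ten differences change by 0.8 kcal/mol at most; a lower member can be named in the gas phase in 73 pairs: in the conductor-like model of acetonitrile the same member is lower in 71, the other in none, and the call is too close in 2; that count includes this pair. In the case of one more pair from this class, take the difference in the conductor-like model of acetonitrile to be its value in the gas phase: within 0.8 kcal/mol of that value eight times out of ten; in 71 of the 73 ranked pairs the lower member stays the same; the 0.3 kcal/mol of a difference compares with 0.4 kcal/mol for a reaction energy on its own: larger, though not double; the counts compare one setting with the other and give no verdict on the continuum model. Carried over unchanged, this pair's difference would be off by 1.2 kcal/mol, outside the 0.8 kcal/mol allowed; the ranking is the same both times: the 4-(trifluoromethyl)phenyl member lies lower in the gas phase and in the conductor-like model of acetonitrile.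

How often such an estimate holds was counted on some computed cases of the class; for further cases it may hold less often.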